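Let us put both molecules on the board and read them as drawn. The azide is `C=CC[N:5]=[N+:2]=[N-:7]`. N5 carries the allyl group through a methylene carbon, N2 is the central nitrogen with the formal positive charge, and N7 is the terminal nitrogen with the formal negative charge. The other molecule is `CN(C)[CH:9]=[CH2:8]`. C9 bears the dimethylamino group, and C8 is the unsubstituted methylene end of the double bond.

Now we join them. In the product `C=CC[N:5]1[N:2]=[N:7][C@H:9](N(C)C)[CH2:8]1`, N5 is attached to C8 and N7 is attached to C9, so a ring closes. Two bonds form in this step: N5-C8 is a new bond, and N7-C9 is a new bond. C8-C9 drops to a single bond, and so does N5-N2. The dimethylamino carbon ends up next to the nitrogen that was terminal, and the allyl group stays on N5, beside the ring methylene. The allyl double bond takes no part. At the saddle point the reacting atoms form a ring of five atoms: N5, N2, N7, C9 and C8.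

The saddle point and the minima on both sides were optimised at B3LYP-D3(BJ)/def2-SVP. The other two levels are single points on those geometries. What do we want to know? How high is the barrier at the geometry's own level? And what does each of the other two levels do to that number?

Before any energy goes on the board, the convention: what follows is electronic energy at B3LYP-D3(BJ)/def2-SVP in the gas phase wherever nothing else is named, with each barrier counted from the separated molecules.

We take the shifts before the barriers, one basis set after another. Set against B3LYP-D3(BJ)/def2-SVP, B3LYP-D3(BJ)/6-31G(d)//B3LYP-D3(BJ)/def2-SVP lowers the barrier, counted from the separated molecules, by 1.8 kcal/mol, both in electronic energy in the gas phase. For the remaining level, set against B3LYP-D3(BJ)/def2-SVP, B3LYP-D3(BJ)/def2-TZVP//B3LYP-D3(BJ)/def2-SVP raises the barrier, counted from the separated molecules, by 4.4 kcal/mol, both in electronic energy in the gas phase.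

Now the barriers themselves, in the same order of levels. For the level of the geometry we write down a 16.9 kcal/mol barrier in electronic energy above the separated molecules at B3LYP-D3(BJ)/def2-SVP in the gas phase. Beside it on the board goes a 15.1 kcal/mol barrier in electronic energy above the separated molecules at B3LYP-D3(BJ)/6-31G(d)//B3LYP-D3(BJ)/def2-SVP in the gas phase. The third entry for this saddle point is a 21.3 kcal/mol barrier in electronic energy above the separated molecules at B3LYP-D3(BJ)/def2-TZVP//B3LYP-D3(BJ)/def2-SVP in the gas phase.

That leaves the reaction energies, again level by level. The calculation gives a reaction energy of -24.8 kcal/mol in electronic energy between the separate, relaxed molecules of the two sides at B3LYP-D3(BJ)/def2-SVP in the gas phase. Next comes a reaction energy of -27.9 kcal/mol in electronic energy between the separate, relaxed molecules of the two sides at B3LYP-D3(BJ)/6-31G(d)//B3LYP-D3(BJ)/def2-SVP in the gas phase. We close the column with a reaction energy of -18.1 kcal/mol in electronic energy between the separate, relaxed molecules of the two sides at B3LYP-D3(BJ)/def2-TZVP//B3LYP-D3(BJ)/def2-SVP in the gas phase. Outside that comparison, ωB97M-V/def2-TZVP, which benchmarks usually find more accurate, gives this step a barrier of 24.4 kcal/mol and a reaction energy of -28.2 kcal/mol on the same geometries.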